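In `C/N=[CH:4]\[O:9][CH:7]=O>>CN=[CH2:4].O=[C:7]=[O:9]`, which bonds have to be made and broken, and how high is the barrier?

C4-H7 has to be made, C7-H7 and C4-O9 have to be broken, and O9-C7 rises to a double bond. What changes in this step is this: a carbon-hydrogen bond forms, a carbon-hydrogen bond breaks, a carbon-oxygen bond breaks and a carbon-oxygen single bond becomes a double bond; the class of this step holds steps that start from one molecule, taken from two public data sets and computed anew, that share one pattern of such changes with it. For the class it counts which bonds change and which of them share an atom, nothing else in the molecule; no member has more than 9 non-hydrogen atoms.

Let us read the reactant along its chain of six non-hydrogen atoms. A methyl group sits on nitrogen, and nitrogen is joined by a double bond to C4. C4 bears one hydrogen and a single bond to O9. O9 links C4 to C7, the carbon of a formyl group: C7 bears a double bond to the other oxygen, a single bond to O9, and H7, its one hydrogen. The molecule has no ring and no formal charge. C4 and C7 have no bond to each other, and O9 stands between them. At the transition state, C4, O9, C7 and H7 make a ring of four atoms. Two molecules result. The imine has the new C4-H7 bond, and C4 now bears two hydrogens, a methylene end. The other product is carbon dioxide, where C7 bears two double bonds to oxygen and no hydrogen.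

In this class one molecule passes through the saddle point; level, geometries and harmonic frequencies: B3LYP-D3(BJ)/def2-SVP, gas phase; both barriers count from the minimum at the reactant end of the path. A barrier with zero-point energy is the electronic barrier plus the change in the energy that vibrations retain at absolute zero. With zero-point energy the barrier of this step reads 50.1 kcal/mol, in electronic energy 53.9 kcal/mol: they differ by the correction, -3.8 kcal/mol. Counted over 63 of the class's steps, the correction has a median of -4.3 kcal/mol; the middle four fifths reach from -5.5 kcal/mol to -3.4 kcal/mol; the step told here lies inside that range. An estimate for a further step of the class: its electronic barrier with 4.3 kcal/mol taken off, give or take 1.2 kcal/mol; at least four counted steps in five bear that out. Tried on this step: 53.9 kcal/mol with 4.3 kcal/mol taken off comes to 49.6 kcal/mol; the calculation gives 50.1 kcal/mol: 0.5 kcal/mol off, inside the margin.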